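Let us start with what is drawn on the board. The dipole is the silyl azide `C[Si](C)(C)[N:7]=[N+:5]=[N-:3]`, the same in both reactions, with the trimethylsilyl group on N7 and N3 at the open end. The alkene of the methyl member is `C[CH:9]=[CH2:1]`, and that of the methoxymethyl member is `COC[CH:9]=[CH2:1]`. In both, C1 is the unsubstituted methylene end and C9 bears the group that we change. That group stands directly on an atom that gains a bond. N7-C1 forms and N3-C9 forms, and the reacting atoms make a ring of five atoms at the transition state. The ether oxygen is one carbon away from C9.

What would one say from the structures alone? The forecaster reasoned that neither group is conjugated with the double bond, so that both should act mainly by induction and by weak contacts. The forecaster thought that a plain alkyl alkene would be a poorly reactive partner for an azide. It reasoned that the oxygen would pull density out of the alkene and would strengthen the interaction in which the azide gives electrons. The forecaster argued that the oxygen could also make weak polar contacts with the dipole, which a methyl group could not offer. The forecaster expected the methoxymethyl member to have the slightly lower barrier.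

Before any energy goes on the board, energies are given in electronic energy at ωB97M-V/def2-TZVP//B3LYP-D3(BJ)/def2-SVP in the gas phase, unless something else is named, and a barrier is counted from the separated molecules. On the order of the two members, the blind forecast that the methoxymethyl member would have the lower barrier holds: the barrier in electronic energy above the separated molecules at ωB97M-V/def2-TZVP//B3LYP-D3(BJ)/def2-SVP in the gas phase for the methyl member, 23.5 kcal/mol, is higher than that for the methoxymethyl member, 22.3 kcal/mol. The blind forecast of 1.2 kcal/mol for the gap by which the methoxymethyl member would lie below the other, both barriers taken in electronic energy above the separated molecules at ωB97M-V/def2-TZVP//B3LYP-D3(BJ)/def2-SVP in the gas phase, came out exactly right, which counts as a hit. Going from one member to the other, the barrier in electronic energy above the separated molecules at ωB97M-V/def2-TZVP//B3LYP-D3(BJ)/def2-SVP in the gas phase of the methyl member lies 1.2 kcal/mol above that of the methoxymethyl member.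

Now we look at the two saddle points, and we note that the charges are IAO charges and the bond orders are of Wiberg's kind, in the IAO basis, at B3LYP-D3(BJ)/def2-SVP. As for their place on the path, the transition state is early in both members. We ask about N3-C9 and N7-C1 and the atoms at their ends, and the calculation finds that the two members are about the same in the share of its change in bond order that N7-C1 has made, the share of its change in bond order that N3-C9 has made, the charge on N7, the charge on N3 and the charge on C1, all at the transition state. C9 is the atom that bears the group, and there the charge on C9 at the transition state of the methoxymethyl member, -0.16 e, is more negative than that at the transition state of the methyl member, -0.13 e. Where the step ends, the reaction energy in electronic energy between the separate, relaxed molecules of the two sides at ωB97M-V/def2-TZVP//B3LYP-D3(BJ)/def2-SVP in the gas phase for the methoxymethyl member, -25.3 kcal/mol, is lower than that for the methyl member, -23.9 kcal/mol. At the level of the geometries themselves, the barrier in electronic energy above the separated molecules at B3LYP-D3(BJ)/def2-SVP in the gas phase for the methyl member, 17.8 kcal/mol, is higher than that for the methoxymethyl member, 16.6 kcal/mol.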